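On seeing the structures, the forecaster thought of a methyl shift and a ring closure happening in one stroke. The reaction is `[H]/N=[C:7](/[C:6](C(=C)O)=[CH2:9])[CH3:1]>>[H]/N=[C:7]1\[CH2:9][C:6]1(C(=C)O)[CH3:1]`. In the reactant `[H]/N=[C:7](\[CH3:1])[C:6](=[CH2:9])C(=C)O` the methyl carbon C1 hangs on the imine carbon C7, and C7 is bonded to C6, which carries the terminal methylene C9 through a double bond and also the enol-bearing vinyl group. In the product `[H]/N=[C:7]1\[CH2:9][C:6]1([CH3:1])C(=C)O` the methyl group stands on C6, and C6, C7 and C9 make up a three-membered ring with the imine outside it. Read off the drawings, C1-C7 breaks, C1-C6 forms, C7-C9 forms, and C6-C9 drops to a single bond. The reacting atoms form a ring of four atoms at the saddle point.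

The forecaster reasoned that the reactant enjoys extended conjugation and that the product gives it up. It reasoned that a small ring with a double bond outside it should be costly, so the product was expected to sit above the reactant. The forecaster pictured a bridged, electron-deficient arrangement at C6 and C7 with the methyl group spanning both. It thought that the enol group and the nitrogen lone pair might help somewhat, but it judged that neither would make up for what is given up. The forecaster argued that methyl should be a poor migrating group, and it concluded that the climb would be a hard one. Because the product was expected to be the costlier side, the forecaster inferred that the transition state should be late. It pictured the methyl group mostly moved over and the ring largely made, with C7-C9 expected to be a touch tighter than C1-C6.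

Now the geometry of the saddle point, where the calculation gives 1.92 Å for C1-C6 and 2.45 Å for C7-C9 and 2.14 Å for C1-C7 at the transition state. For the bookkeeping of the bonds, the charges are IAO charges and the bond orders are of Wiberg's kind, in the IAO basis, at B3LYP-D3(BJ)/def2-SVP on the data set's geometries. On the migrating methyl group the calculation gives a C1-C7 bond order of 0.32 at the transition state and a C1-C6 bond order of 0.49. The ring-closing contact shows a C7-C9 bond order of 0.22, and the former double bond shows a C6-C9 bond order of 1.33. On the three bonds as a set: the three forming and breaking bonds have made 46% of their change in bond order on average.

The next question is how high the saddle point stands, and for that what follows is electronic energy at B3LYP-D3/TZVP in the gas phase wherever nothing else is named, with each barrier counted from the reactant as the data set optimised it on its own. The energies are the RGD1 data set's own, at B3LYP-D3/TZVP; the set assigned the saddle point to this reaction with a trained classifier and reports no path followed from it at a DFT level; bond orders and charges are ours, at B3LYP-D3(BJ)/def2-SVP on the data set's geometries. The calculation gives a barrier of 99.7 kcal/mol in electronic energy at B3LYP-D3/TZVP in the gas phase (above the reactant as the data set optimised it on its own). Between the two sides it gives a reaction energy in electronic energy at B3LYP-D3/TZVP in the gas phase (between the molecules of the two sides, each as the data set optimised it on its own) that comes to 21.7 kcal/mol. For the way back it gives a reverse barrier in electronic energy at B3LYP-D3/TZVP in the gas phase (above the product as the data set optimised it on its own) that comes to 78.1 kcal/mol.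

On the height of the climb: the blind forecast of 66.0 kcal/mol for the barrier in electronic energy at B3LYP-D3/TZVP in the gas phase (above the reactant as the data set optimised it on its own) was 33.7 kcal/mol too low. On the look of the saddle point: the blind forecast that the transition state would be late does not hold: this is a central transition state. On the bond from the methyl carbon to its new home: the blind forecast of 2.05 Å for C1-C6 at the transition state was 0.13 Å too long, which counts as a hit. On the ring-closing bond: the forecast of 1.95 Å for C7-C9 was 0.50 Å too short.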